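`C=[CH:1][CH3:8].N/[CH:5]=[N:9]/O`

Straight from the drawing: in propene the reacting carbons are C1, the central alkene carbon with a terminal methylene on it and H1 as its hydrogen, and C8, the methyl carbon beside it, which holds H8 among its three hydrogens. In formamidoxime, C5 carries an amino group and one hydrogen of its own, and N9, double-bonded to C5, carries a hydroxyl group. The reaction as drawn is `C=[CH:1][CH3:8].N/[CH:5]=[N:9]/O>>C=[C:1]=[CH2:8].N[CH2:5][NH:9]O`. What changes in this step is this: a carbon-hydrogen bond forms, a hydrogen-nitrogen bond forms, two carbon-hydrogen bonds break, a carbon-carbon single bond becomes a double bond and a carbon-nitrogen double bond becomes a single bond; the class of this step holds steps that start from two molecules, taken from a public data set and computed anew, that share one pattern of such changes with it. In the steps of one class the same bonds change and the same ones share an atom; the members have at most 9 non-hydrogen atoms.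

Propene gives up two hydrogens from neighbouring carbons, H1 from C1 and H8 from C8, so C1-H1 and C8-H8 break. The formamidoxime takes them on at the two ends of its carbon-nitrogen double bond: H1-C5 forms at the carbon and H8-N9 forms at the nitrogen. C8-C1 rises to a double bond and C5-N9 drops to a single bond. At the saddle point the reacting atoms form a ring of six atoms, running C1, C8, H8, N9, C5, H1. New in the products: allene, `C=[C:1]=[CH2:8]`, has C1 as a central carbon with no hydrogen and a double bond on each side, with C8 as a methylene end; in `N[CH2:5][NH:9]O`, C5 now bears the former H1 and N9 bears the former H8.

Geometries from B3LYP-D3(BJ)/def2-SVP; on them electronic energies in the gas phase, barriers from the separated molecules. This step's barrier reads 68.6 kcal/mol at M06-2X/def2-TZVP and 70.0 kcal/mol at ωB97M-V/def2-TZVP, a move by +1.4 kcal/mol. For that change the class's median is +1.1 kcal/mol over 54 steps computed alike; eight of ten lie between +0.3 kcal/mol and +1.8 kcal/mol; this step lies inside that span. For a next step of this class computed alike, add the class's median to its barrier at M06-2X/def2-TZVP and allow 0.8 kcal/mol either way for the barrier at ωB97M-V/def2-TZVP: in the class itself that held for eight of ten or more of the steps. Left as it stands, this step's 68.6 kcal/mol at M06-2X/def2-TZVP lies 1.4 kcal/mol from its barrier at ωB97M-V/def2-TZVP; the sum with the median, 69.7 kcal/mol, is 0.3 kcal/mol off, within the allowance. The 54 steps counted include this step.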